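You are looking at exactly what the forecaster had: the structures, the bonds that change, the level, the medium and the question. Every number of the calculation was hidden from it. Here is the reaction as drawn: `C[C:7]#[N+:8][CH2-:6].COC(=O)C[C:1]#[C:2]C>>COC(=O)C[C:1]1=[C:2](C)[CH2:6][N:8]=[C:7]1C`. As drawn, from left to right, this step is a 1,3-dipolar cycloaddition of a nitrile ylide to an alkyne. Partner A is `[CH2-:6][N+:8]#[C:7]C`, which bears C6, C7 and N8, and partner B is `C[C:2]#[C:1]CC(=O)OC`, which bears C1 and C2.

Read the labels with me. In partner A, C6 is the terminal carbon with the formal negative charge, N8 carries the formal positive charge, and C7 carries a methyl group. In partner B, a triple bond joins C1 and C2. A methylene on C1 leads to the ester group, and C2 carries a methyl group. Which bonds must form? C7-C1 forms, and C6-C2 forms. The product as drawn holds a five-membered ring.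

What would you reason from these structures alone? The forecaster reasoned that the bulk of the dipole's negative charge would sit on C6. The forecaster concluded, probably mistakenly, that C6 would be the more nucleophilic end of partner A; in a nitrile ylide of this kind, that end is usually the nitrile carbon, C7. The forecaster reasoned that a methylene between C1 and the ester group would leave only a mild inductive pull, and it thought the methyl group on C2 a weak donor. The forecaster judged the alkyne weakly activated, so it expected the difference between the two forming bonds to come mostly from the dipole. It expected C6-C2 to be the shorter forming bond at the transition state and C7-C1 the longer. The forecaster thought the dipole highly reactive and the ring closure strongly downhill, so it expected an early transition state. It reasoned that both forming bonds should still be long at that point. It guessed a figure for the barrier and a length for each forming bond.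

Now open the calculation. What does the path look like? The path runs in one stage. How far apart are the atoms at its saddle point? Start with the pair C7 and C1: the optimised structure has C7-C1 at 2.46 Å at the transition state. The forecast of 2.60 Å for C7-C1 was 0.14 Å too long, which counts as a hit. Now the other pair: the same structure has C6-C2 at 2.49 Å. The forecast of 2.25 Å for C6-C2 was 0.24 Å too short. Set side by side, C7-C1 at the transition state, 2.46 Å, and C6-C2, 2.49 Å, are about the same. Where do these two bonds end up? The path closes with C7-C1 at 1.49 Å at the product end of the path and C6-C2 at 1.51 Å.

How far have the bonds come in electronic terms? By bond order is meant the Wiberg bond order in the IAO basis, by charge the IAO charge, at B3LYP-D3(BJ)/def2-SVP. The saddle point carries C7-C1 with a bond order of 0.20 at the transition state and C6-C2 with a bond order of 0.21. And the bonds already present in the partners? Here you find C1-C2 with a bond order of 2.57 and C6-N8 with a bond order of 1.45. Measure the new bonds against their goal: C7-C1 has covered 19% of the way to its product bond order, and C6-C2 has covered 20% of the way to its product bond order. C6-C2 and C7-C1 are about equally far along at the transition state. The two forming bonds have made 19% of their change in bond order on average at the transition state. The blind forecast that the transition state would be early holds: the transition state is early.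

What about charge passing between the partners? Partner A has given up 0.11 e of charge at the transition state, and partner B has taken up 0.11 e of charge at the transition state.

Now turn to the energy. What follows is electronic energy at ωB97M-V/def2-TZVP on geometries from B3LYP-D3(BJ)/def2-SVP in the gas phase, with each barrier counted from the separated molecules, wherever nothing else is named. Across the whole step, the calculation arrives at a -97.5 kcal/mol reaction energy between the separate, relaxed molecules of the two sides, in electronic energy at ωB97M-V/def2-TZVP//B3LYP-D3(BJ)/def2-SVP in the gas phase. What does it take to reach the saddle point? The 10.3 kcal/mol of electronic energy to distort partner A, the 9.9 kcal/mol of electronic energy to distort partner B and the electronic interaction energy of -14.7 kcal/mol between them add up to the barrier of 5.5 kcal/mol in electronic energy above the separated molecules at B3LYP-D3(BJ)/def2-SVP in the gas phase. Look at the two partners on their own: the electronic distortion energy of partner A at B3LYP-D3(BJ)/def2-SVP in the gas phase, 10.3 kcal/mol, and that of partner B, 9.9 kcal/mol, are about the same. How high is the barrier, then? The calculation arrives at an 8.8 kcal/mol barrier above the separated molecules, in electronic energy at ωB97M-V/def2-TZVP//B3LYP-D3(BJ)/def2-SVP in the gas phase. The blind forecast of 12.0 kcal/mol for the barrier in electronic energy above the separated molecules at ωB97M-V/def2-TZVP//B3LYP-D3(BJ)/def2-SVP in the gas phase was 3.2 kcal/mol too high.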